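Exam question: follow the step `C1CC1[N+:9](=[CH2:5])[O-:2].C/[N:8]=[CH:3]/CCC#N>>C[N:8]1[O:2][N:9](C2CC2)[CH2:5][C@H:3]1CCC#N` along its path from the reactant end to the product end, and state how high its barrier is.

Answer: at the reactant end of the path the two molecules have the bonds they are drawn with. In `C1CC1[N+:9](=[CH2:5])[O-:2]`, N9 carries the cyclopropyl ring, a double bond to the methylene carbon C5 and a single bond to O2; N9 bears a formal positive charge and O2 a formal negative one. In `C/[N:8]=[CH:3]/CCC#N`, N8 carries a methyl group and a double bond to C3, and C3 carries one hydrogen and a chain of two methylene groups that ends in the cyano group.

The step drawn here, read from left to right, is a 1,3-dipolar cycloaddition of a nitrone to an imine. This way round is one of two ways in which these two partners could add; calculation alone does not settle which way such partners take in an experiment.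

The drawn product `C[N:8]1[O:2][N:9](C2CC2)[CH2:5][C@H:3]1CCC#N` holds a five-membered ring. Its ring atoms, in order, are N8, O2, N9, C5 and C3. Two bonds form to close it, C5-C3 and O2-N8. C5-N9 drops to a single bond, and C3-N8 drops to a single bond. On the right of the arrow O2 is bonded to both N9 and N8, and C3 to both N8 and C5. The cyclopropyl ring, the methyl group and the cyano group stay as drawn. The shape of the transition state is exo.

Now the path itself. The setting, unless another is named: electronic energy, B3LYP-D3(BJ)/def2-SVP, the gas phase, with a barrier measured from the complex of the two partners. Bond orders are Wiberg bond orders in the IAO basis and charges are IAO charges. The two pairs of atoms to watch are C5 and C3, and O2 and N8. 24% into the stretch of the path in which the bonds change, the electronic energy at B3LYP-D3(BJ)/def2-SVP in the gas phase stands at 13.2 kcal/mol above the complex of the two partners; C5-C3 is 2.34 Å long (bond order 0.15), O2-N8 is 2.42 Å long (0.09).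

Where does the transition state lie? 53% of the stretch of the path in which the bonds change lies before the transition state. How high does the energy stand there? The calculation gives a barrier that comes to 21.6 kcal/mol in electronic energy above the complex of the two partners at B3LYP-D3(BJ)/def2-SVP in the gas phase. Beside it stands a barrier that comes to 26.6 kcal/mol in electronic energy above the complex of the two partners at ωB97M-V/def2-TZVP//B3LYP-D3(BJ)/def2-SVP in the gas phase.

How far have the forming bonds come at that point? At the transition state the two forming bonds stand, on average, at 47% of their change in bond order; under 40% counts as early and over 60% as late, so it is central; the per cent of the stretch measures something else, the place on the way. The path has a single stage.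

On the descent from the transition state, the same four atoms, C5, C3, O2 and N8, are the ones to read again. 74% into the stretch of the path in which the bonds change, the electronic energy at B3LYP-D3(BJ)/def2-SVP in the gas phase stands at 18.2 kcal/mol above the complex of the two partners; C5-C3 is 1.64 Å long (bond order 0.84), O2-N8 is 2.00 Å long (0.52). At 74% of that stretch the path is not yet at its end: the energy there lies 7.1 kcal/mol above the minimum at the product end of the path. The step carries a reaction energy of 11.1 kcal/mol in electronic energy between the minima at the two ends of the path at B3LYP-D3(BJ)/def2-SVP in the gas phase.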